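`COC(=O)[N-:3]/[N+:2](C)=[N:6]/C.COC(=O)[CH:7]=[CH2:4]>>COC(=O)[N:3]1[N:2](C)[N:6](C)[CH2:4][C@@H:7]1C(=O)OC`

`COC(=O)[N-:3]/[N+:2](C)=[N:6]/C.N#CC[CH:7]=[CH2:4]>>COC(=O)[N:3]1[N:2](C)[N:6](C)[CH2:4][C@@H:7]1CC#N`

Taken from left to right as drawn, the one reaction is a 1,3-dipolar cycloaddition of an azimine to an alkene and so is the other.

Same in both, the methoxycarbonyl member and the cyanomethyl member: the left-hand side holds one azimine and one alkene as two separate molecules, and the right-hand side holds one molecule. The azimine is an open chain of three nitrogens, N3, N2 and N6. N3 carries the negative formal charge and a methoxycarbonyl group, N2 carries the positive formal charge and a methyl group, and N6 has a methyl group and a double bond to N2. The alkene has a methylene end, C4, double-bonded to C7, a carbon with one hydrogen. On the right-hand side N3, N2, N6, C4 and C7 make up a saturated ring of five atoms, with both formal charges gone. Two new bonds appear in each member: N6-C4 forms and N3-C7 forms. N6-N2 drops to a single bond and C4-C7 drops to a single bond. The one changed group sits on C7 on both sides, right on an atom whose bonds change. In the methoxycarbonyl member C7 bears a methoxycarbonyl group, attached through its carbonyl carbon. In the cyanomethyl member C7 bears a cyanomethyl group, attached through its methylene carbon, and the cyano group hangs on that methylene carbon. In the ring C7 stands next to N3 and C4.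

In the solvent model no structure is relaxed again: reactants and products stand as optimised in the gas phase; the four reaction energies are electronic energies, computed at B3LYP-D3(BJ)/def2-SVP; either member's reaction energy is a difference between the separate, relaxed molecules of the two sides: right-hand side less left-hand side; which member has the lower, that is the more negative, reaction energy is said only for differences above 1.0 kcal/mol.

In the gas phase, -46.7 kcal/mol is computed as the reaction energy of the methoxycarbonyl member, -47.9 kcal/mol as that of the cyanomethyl member: a difference of 1.2 kcal/mol, and the cyanomethyl member lies lower.

The reaction energies in a conductor-like polarizable continuum model of toluene are -43.3 kcal/mol (the methoxycarbonyl member) and -44.0 kcal/mol (the cyanomethyl member); the two differ by 0.7 kcal/mol: too close to call.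

The difference, the cyanomethyl member's reaction energy less the methoxycarbonyl member's, is itself a reaction energy: that of a formal exchange, the cyanomethyl member's reaction run forwards and the methoxycarbonyl member's run backwards.

From the gas phase to the conductor-like model of toluene, +3.4 kcal/mol is the shift of the methoxycarbonyl member's reaction energy and +3.9 kcal/mol that of the cyanomethyl member's: the difference goes from -1.2 kcal/mol to -0.7 kcal/mol, a change of 0.5 kcal/mol.

For 289 pairs from 214 reactions of the class, a reaction energy shifts by 3.3 kcal/mol in the median, a difference by 0.5 kcal/mol (sizes only); eight in ten differences change by 0.9 kcal/mol at most; ranking is possible in the gas phase for 224 pairs: in the conductor-like model of toluene the ranking comes out the same in 207, opposite in none, too close to call in 17; that count includes this pair.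

Given a further pair from this class, the difference in the gas phase serves as the estimate in the conductor-like model of toluene, to within 0.9 kcal/mol eight times out of ten; the lower member stays the lower in 207 of 224 pairs that can be ranked; one reaction energy alone shifts by 3.3 kcal/mol in the median, at least double the 0.5 kcal/mol of a difference; the 0.9 kcal/mol reflects how the differences scatter, not how accurate the continuum model is.

The rule, applied to this pair, misses by 0.5 kcal/mol, within the 0.9 kcal/mol allowed; in the gas phase the lower reaction energy belongs to the cyanomethyl member; in the conductor-like model of toluene the call is too close.

How often such an estimate holds was counted on some computed cases of the class; for further cases it may hold less often.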